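Look at the two partners as drawn, before any number. The ylide `[CH2-:5]/[N+:3](C)=[CH:4]/C#N` has a bare methylene end at C5, a methyl group on N3 and a cyano group on C4. The alkene `[CH2:1]=[CH:9]C(F)(F)C(F)(F)F` ends in C1, a methylene carbon, and its other alkene carbon, C9, carries a pentafluoroethyl group. In `[CH2:1]=[CH:9]C(C)(C)C` a tert-butyl group stands on C9 in its place. Everything else stays the same in the two reactions. Two bonds form, C5-C9 and C4-C1, and C1-C9 drops to a single bond, as does N3-C4. So where does the change sit? Directly on C9, an atom that gains a bond.

What might that swap do to the barrier? Here is how a forecaster reasoned from the structures alone. The forecaster reasoned that the filled orbital of the ylide should pair with the empty orbital of the alkene. The forecaster expected the pentafluoroethyl group to pull density out of C9 and C1 and to bring that empty orbital down. The forecaster thought a tert-butyl group would leave the alkene a poor partner for this ylide. The forecaster concluded that the pentafluoroethyl member would have the lower barrier and would lie below the other by a definite gap.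

Note first that what follows is electronic energy at ωB97M-V/def2-TZVP on geometries from B3LYP-D3(BJ)/def2-SVP in the gas phase wherever nothing else is named, with each barrier counted from the separated molecules. Each member's transition state is the endo one; the exo paths are not compared here. On the direction of the effect, the blind forecast that the pentafluoroethyl member would have the lower barrier holds: the barrier in electronic energy above the separated molecules at ωB97M-V/def2-TZVP//B3LYP-D3(BJ)/def2-SVP in the gas phase for the pentafluoroethyl member, -3.2 kcal/mol, is lower than that for the tert-butyl member, 5.6 kcal/mol. The blind forecast of 4.0 kcal/mol for the gap by which the pentafluoroethyl member would lie below the other, both barriers taken in electronic energy above the separated molecules at ωB97M-V/def2-TZVP//B3LYP-D3(BJ)/def2-SVP in the gas phase, came out 4.8 kcal/mol too small. Read from one member to the other, the barrier in electronic energy above the separated molecules at ωB97M-V/def2-TZVP//B3LYP-D3(BJ)/def2-SVP in the gas phase of the pentafluoroethyl member lies 8.8 kcal/mol below that of the tert-butyl member.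

Now you can open up the two transition states. Keep in mind that by bond order is meant the Wiberg bond order in the IAO basis, by charge the IAO charge, at B3LYP-D3(BJ)/def2-SVP. Which atom do you ask about first? C9, the one that carries the changed group, and there the charge on C9 at the transition state of the pentafluoroethyl member, -0.24 e, is more negative than that at the transition state of the tert-butyl member, -0.16 e. Cross the alkene bond to C1 and you find that the charge on C1 at the transition state of the tert-butyl member, -0.30 e, is more negative than that at the transition state of the pentafluoroethyl member, -0.27 e.

How far have the new bonds come? The mean share of their change in bond order that the two forming bonds have made at the transition state of the tert-butyl member, 29%, is larger than that at the transition state of the pentafluoroethyl member, 21%. The transition state is early in both members. And how evenly do they change? C4-C1 and C5-C9 are about equally far along at the transition state of the pentafluoroethyl member, and C5-C9 and C4-C1 are about equally far along at the transition state of the tert-butyl member. For the remaining atoms, the two members are about the same in the charge on C4, the charge on C5 and the synchronicity, all at the transition state.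

Where does the step end? The reaction energy in electronic energy between the separate, relaxed molecules of the two sides at ωB97M-V/def2-TZVP//B3LYP-D3(BJ)/def2-SVP in the gas phase for the tert-butyl member, -65.5 kcal/mol, is higher than that for the pentafluoroethyl member, -67.0 kcal/mol.

Last, turn to the level used for the geometries, where the barrier in electronic energy above the separated molecules at B3LYP-D3(BJ)/def2-SVP in the gas phase for the pentafluoroethyl member, -7.3 kcal/mol, is lower than that for the tert-butyl member, 2.3 kcal/mol.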